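The bonds to make in `CC(=O)[CH:7]=[N+:5]=[N-:8].C/[CH:2]=[CH:1]/C1CCC1>>CC(=O)[C@H:7]1[N:5]=[N:8][C@@H:2](C)[C@@H:1]1C1CCC1` are C7-C1 and N8-C2. C7-N5 drops to a single bond, and C1-C2 drops to a single bond as well. Reading the product from the drawing, C7, N5, N8, C2 and C1 make up a five-membered ring, with the acetyl group on C7, the methyl group on C2 and the cyclobutyl group on C1.

The step drawn here, read from left to right, is a 1,3-dipolar cycloaddition of a diazo compound to an alkene.

The saddle point and the minima on both sides were optimised at B3LYP-D3(BJ)/def2-SVP, and every other level here is a single point on those structures. At the saddle point the reacting atoms form a ring of five atoms, and the carbonyl group on C7 is s-trans, its oxygen on the side of its bond to C7 away from the double bond C7-N5.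

Anyone planning this step wants two numbers from the calculation. How high is the barrier, and what is the reaction energy? And how far does each number differ from one level to the next?

What follows is electronic energy at B3LYP-D3(BJ)/def2-SVP in the gas phase, with each barrier counted from the separated molecules, wherever nothing else is named. The step carries a 14.6 kcal/mol barrier in electronic energy above the separated molecules at B3LYP-D3(BJ)/def2-SVP in the gas phase. As a whole it comes with a reaction energy that comes to -28.3 kcal/mol in electronic energy between the separate, relaxed molecules of the two sides at B3LYP-D3(BJ)/def2-SVP in the gas phase.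

Now the first single point. Here the step carries a 23.2 kcal/mol barrier in electronic energy above the separated molecules at B3LYP/6-31G(d)//B3LYP-D3(BJ)/def2-SVP in the gas phase. Its two sides are set apart by a reaction energy that comes to -22.4 kcal/mol in electronic energy between the separate, relaxed molecules of the two sides at B3LYP/6-31G(d)//B3LYP-D3(BJ)/def2-SVP in the gas phase. Put against the starting number, from B3LYP-D3(BJ)/def2-SVP to B3LYP/6-31G(d)//B3LYP-D3(BJ)/def2-SVP the barrier, counted from the separated molecules, rises by 8.6 kcal/mol; both barriers are in electronic energy in the gas phase.

A second functional comes in next, with three basis sets in turn. Where does the barrier stand with each of them?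

With the first basis set, the calculation gives a 16.8 kcal/mol barrier in electronic energy above the separated molecules at M06-2X/6-31G(d)//B3LYP-D3(BJ)/def2-SVP in the gas phase. The step as a whole then has a reaction energy that comes to -37.0 kcal/mol in electronic energy between the separate, relaxed molecules of the two sides at M06-2X/6-31G(d)//B3LYP-D3(BJ)/def2-SVP in the gas phase. Set beside the starting number, from B3LYP-D3(BJ)/def2-SVP to M06-2X/6-31G(d)//B3LYP-D3(BJ)/def2-SVP the barrier, counted from the separated molecules, rises by 2.2 kcal/mol; both barriers are in electronic energy in the gas phase.

The second basis set brings an 18.3 kcal/mol barrier in electronic energy above the separated molecules at M06-2X/6-311+G(d,p)//B3LYP-D3(BJ)/def2-SVP in the gas phase. The two sides now stand apart by a reaction energy that comes to -33.1 kcal/mol in electronic energy between the separate, relaxed molecules of the two sides at M06-2X/6-311+G(d,p)//B3LYP-D3(BJ)/def2-SVP in the gas phase. Again against the starting number, from B3LYP-D3(BJ)/def2-SVP to M06-2X/6-311+G(d,p)//B3LYP-D3(BJ)/def2-SVP the barrier, counted from the separated molecules, rises by 3.7 kcal/mol; both barriers are in electronic energy in the gas phase.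

The third basis set remains. With it the step carries a 21.4 kcal/mol barrier in electronic energy above the separated molecules at M06-2X/def2-TZVP//B3LYP-D3(BJ)/def2-SVP in the gas phase. Its two sides are separated by a reaction energy that comes to -29.4 kcal/mol in electronic energy between the separate, relaxed molecules of the two sides at M06-2X/def2-TZVP//B3LYP-D3(BJ)/def2-SVP in the gas phase. Read against the starting number one more time, from B3LYP-D3(BJ)/def2-SVP to M06-2X/def2-TZVP//B3LYP-D3(BJ)/def2-SVP the barrier, counted from the separated molecules, rises by 6.8 kcal/mol; both barriers are in electronic energy in the gas phase.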